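I start with what is drawn. The dipole is `[CH2:4]=[N+:6](C)[N-:9]C(C)=O`. Its methylene end is C4, joined to the cationic N6, which bears a methyl group. Next to N6 sits the anionic N9, which carries an acetyl group. The partner is `[CH2:2]=[CH:1]C=O`. Its terminal methylene is C2, and C1 bears the aldehyde group. C4-C2 forms and N9-C1 forms. That closes a five-membered ring, `CC(=O)N1[C@H](C=O)CCN1C`, with the aldehyde on the carbon next to the acetylated nitrogen. The shape given for the transition state is endo, with the enal s-cis.

How high is the climb? The forecaster reasoned that the acetyl group should make N9 a poorer nucleophile. It thought that the aldehyde-bearing alkene would compensate for this. The forecaster also expected the s-cis form of the enal to add a bit to the climb. For the energy of reaction, the forecaster argued that trading two pi bonds for two sigma bonds and quenching the separated charges should release much energy. It thought that the lost conjugation of the aldehyde and of the acetyl group would temper that release.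

Now I need a convention: what follows is electronic energy at ωB97M-V/def2-TZVP on geometries from B3LYP-D3(BJ)/def2-SVP in the gas phase wherever nothing else is named, with each barrier counted from the separated molecules. The saddle point then stands at a barrier in electronic energy above the separated molecules at ωB97M-V/def2-TZVP//B3LYP-D3(BJ)/def2-SVP in the gas phase that comes to 7.3 kcal/mol. On the climb, the blind forecast of 15.0 kcal/mol for the barrier in electronic energy above the separated molecules at ωB97M-V/def2-TZVP//B3LYP-D3(BJ)/def2-SVP in the gas phase came out 7.7 kcal/mol too high. The ring closure comes with a reaction energy of -48.7 kcal/mol in electronic energy between the separate, relaxed molecules of the two sides at ωB97M-V/def2-TZVP//B3LYP-D3(BJ)/def2-SVP in the gas phase. The blind forecast of -31.0 kcal/mol for the reaction energy in electronic energy between the separate, relaxed molecules of the two sides at ωB97M-V/def2-TZVP//B3LYP-D3(BJ)/def2-SVP in the gas phase came out 17.7 kcal/mol too high.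

From where do I count? The two partners can meet in a complex, and from that zero I find a barrier in electronic energy above the complex of the two partners at ωB97M-V/def2-TZVP//B3LYP-D3(BJ)/def2-SVP in the gas phase that comes to 9.2 kcal/mol. For the geometry's own level, counted from the complex of the two partners the barrier in electronic energy at B3LYP-D3(BJ)/def2-SVP in the gas phase is 4.9 kcal/mol higher than counted from the separated molecules. Keep basis-set superposition in mind: with a double-zeta basis, partners that sit close use each other's basis functions, so the complex and the saddle point both come out a few kcal/mol too low relative to the separated molecules.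

Next I keep the zero and change the level. On the geometries optimised at B3LYP-D3(BJ)/def2-SVP, the saddle point's and those of the minima on both sides, the barrier in electronic energy above the separated molecules in the gas phase comes to -0.2 kcal/mol at B3LYP-D3(BJ)/def2-SVP, 7.0 kcal/mol at M06-2X/def2-TZVP, 7.7 kcal/mol at ωB97X-D/def2-TZVP and 7.3 kcal/mol at ωB97M-V/def2-TZVP. One shift: going from B3LYP-D3(BJ)/def2-SVP to M06-2X/def2-TZVP//B3LYP-D3(BJ)/def2-SVP, in electronic energy in the gas phase, raises the barrier, counted from the separated molecules, by 7.2 kcal/mol. The other one, likewise, is that going from B3LYP-D3(BJ)/def2-SVP to ωB97X-D/def2-TZVP//B3LYP-D3(BJ)/def2-SVP, in electronic energy in the gas phase, raises the barrier, counted from the separated molecules, by 7.9 kcal/mol.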